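`COC[C@H:7]1[CH:9]=[N:2][CH2:4]1>>COC/[CH:7]=[CH:9]\[N:2]=[CH2:4]`

`CCOC(=O)[C@H:7]1[CH:9]=[N:2][CH2:4]1>>CCOC(=O)/[CH:7]=[CH:9]\[N:2]=[CH2:4]`

As drawn, from left to right, either reaction is a four-electron ring opening of a 1-azetine.

What stays the same in the methoxymethyl member and the ethoxycarbonyl member is the azetine ring, which has four members as drawn: three carbons and one nitrogen. Within this ring, C9 and N2 share the double bond, N2 is joined to C4, C4 to C7, and C7 to C9. In each reaction C7-C4 breaks, and no new bond forms between atoms that were apart. C7-C9 rises to a double bond, N2-C4 rises to a double bond, and C9-N2 drops to a single bond. The one group that is changed sits on C7, an atom of the breaking bond: the methoxymethyl member carries a methoxymethyl group there, the ethoxycarbonyl member an ethoxycarbonyl group. Each product is an open-chain azadiene, with C4 as a methylene end on N2 and the changed group on C7 at the other end of the chain.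

Gaps of 1.0 kcal/mol or less are left uncalled; both members' barriers are counted from the reactant at its lowest located minimum; every barrier below is an electronic energy at B3LYP-D3(BJ)/def2-SVP; each structure is the one optimised in the gas phase, and the solvent model is laid on it by a single point.

In the gas phase the barrier is 35.1 kcal/mol for the methoxymethyl member and 31.6 kcal/mol for the ethoxycarbonyl member: the ethoxycarbonyl member has the lower one, by 3.5 kcal/mol.

The methoxymethyl member comes to a barrier of 35.3 kcal/mol in a conductor-like polarizable continuum model of toluene, the ethoxycarbonyl member to one of 31.3 kcal/mol; between the two lies a gap of 4.0 kcal/mol, the ethoxycarbonyl member being the lower.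

Between the gas phase and the conductor-like model of toluene the two barriers move by +0.2 kcal/mol (the methoxymethyl member) and -0.3 kcal/mol (the ethoxycarbonyl member): the gap (the ethoxycarbonyl member's barrier less the methoxymethyl member's) goes from -3.5 kcal/mol to -4.0 kcal/mol and so moves by 0.5 kcal/mol.

For the 399 pairs counted in this class, which 336 reactions make up, a single barrier moves by a median of 0.2 kcal/mol, the gap of a pair by a median of 0.2 kcal/mol, signs left aside; eight of ten gaps keep within 0.5 kcal/mol; where the gap is called in the gas phase, in 266 pairs, the order holds in the conductor-like model of toluene in 256, turns in none and is too close to call in 10; this pair is among those counted.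

Where a further pair of the class comes in, carry the gap over from the gas phase to the conductor-like model of toluene unchanged and allow 0.5 kcal/mol, which covers eight cases of ten; against a gap's 0.2 kcal/mol, a barrier's own median move is 0.2 kcal/mol: no more; the 0.5 kcal/mol comes from the spread of the gaps' moves and holds nothing of the error of the continuum model.

This pair's gap moves by 0.5 kcal/mol, within the 0.5 kcal/mol that eight of ten keep; and the order stands: the lower barrier is the ethoxycarbonyl member's in the gas phase and in the conductor-like model of toluene.

How often such an estimate holds was counted on some computed cases of the class; for further cases it may hold less often.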